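What sits on the reacting atoms as drawn? The reaction is `C[OH:6].[H]/N=[CH:1]\[CH:9]=N\[H]>>[H]/N=[CH:9]/[O:6]C.N=[CH2:1]`. O6 is the oxygen of methanol, `C[OH:6]`, and bears a methyl group and H6. C1 and C9 are the two carbons of the diimine `[H]/N=[CH:1]\[CH:9]=N\[H]`, a two-carbon chain with an imine group at each end. Each of these carbons bears one hydrogen and a double bond to a nitrogen, and that nitrogen bears a hydrogen of its own. The single bond C1-C9 joins the two carbons.

A carbon-hydrogen bond forms, a carbon-oxygen bond forms, a carbon-carbon bond breaks and a hydrogen-oxygen bond breaks: this pattern the step shares with the other members of its class, steps that start from two molecules, all from a public data set, all recomputed at one level. In the steps of one class the same bonds change and the same ones share an atom; the members have at most 10 non-hydrogen atoms.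

Which atoms change partners? In methanol, O6-H6 breaks. In the diimine, C1-C9 breaks. H6-C1 forms and O6-C9 forms, each between an atom of methanol and a carbon of the diimine.

How many atoms make up the reacting core? H6, O6, C9 and C1 are the reacting atoms, and at the saddle point they form a ring of four atoms.

What comes apart at the end? The diimine is split into two one-carbon pieces. In `[H]/N=[CH:9]/[O:6]C`, C9 now bears the methoxy group in place of C1. In `[CH2:1]=N`, C1 now bears the former H6 in place of C9.

One level throughout, B3LYP-D3(BJ)/def2-SVP, geometries and harmonic frequencies included; 298.15 K, ideal gases at 1 atm each; in this class two molecules meet at the saddle point; each barrier is taken from the separated molecules. To the electronic barrier are added the changes in zero-point energy and thermal enthalpy and the entropy term, which is minus the temperature times the change in entropy. In free energy the barrier of this step reads 80.1 kcal/mol, in electronic energy 72.1 kcal/mol: they differ by the correction, +8.0 kcal/mol. The entropy term alone comes to +11.7 kcal/mol: at the saddle point two molecules move as one unit, and free motion has turned into vibration. +7.8 kcal/mol is the median correction over 66 of the class's steps, and +6.5 kcal/mol to +9.8 kcal/mol holds four in five of them; the step told here lies inside that range. A margin of 2.0 kcal/mol around the electronic barrier plus 7.8 kcal/mol took in at least four in five of these steps: keep it for a further step. The rule's answer for this step is 79.9 kcal/mol, the calculated barrier 80.1 kcal/mol; they part by 0.2 kcal/mol: inside the margin.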